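On seeing `[H]/N=[CH:7]/[NH:3]C(C)=O`, the forecaster thought of a loss of dihydrogen from the two neighbouring atoms N3 and C7. What has to change can be read from the drawn structures. H7 stands on C7 and H3 stands on N3 in the reactant. In the products `CC(=O)[N:3]=[C:7]=N` and `[H][H]`, the two hydrogens are bonded to one another. So C7-H7 breaks, N3-H3 breaks, and H3-H7 forms. The reacting atoms N3, C7, H7 and H3 form a ring of four atoms at the saddle point.

How high would the barrier be? The forecaster reasoned that such a small ring gives poor orbital overlap, and it reasoned that the barrier should be very high for that reason. The forecaster pictured H3 as an acidic hydrogen that should behave like a proton. It thought that H7 would have to leave with hydride character. The forecaster argued that the imine nitrogen could steady positive charge on C7, and it argued that the acyl group could steady negative charge on N3. The forecaster concluded that this help should take something off the barrier.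

What of the lengths? The forecaster expected the two hydrogens to be close at the saddle point, though farther apart than in dihydrogen itself. It thought that N3-H3 should be strongly stretched as H3 leans toward H7.

And the look of the transition state? The forecaster judged the breaking bonds to be heavily stretched and the new bond largely formed, and it concluded that the transition state would be late.

The energies are electronic energies at B3LYP-D3/TZVP in the gas phase, each side as the set optimised it, each molecule on its own: the energies and the saddle point come from the RGD1 data set, which assigned the saddle point to this reaction with a trained classifier and reports no path followed from it at a DFT level. Ours are the bond orders (Wiberg, IAO basis) and the IAO charges, at B3LYP-D3(BJ)/def2-SVP on the set's geometries.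

What must be known before anything else is the geometry of the four-atom ring. The optimised saddle point has H3-H7 at 1.00 Å at the transition state. On this distance between the two hydrogens, the forecast of 1.00 Å for H3-H7 was exactly right, which counts as a hit. The next bond to ask about is the one from nitrogen to hydrogen, and the same structure shows N3-H3 at 1.38 Å. The forecast of 1.45 Å for N3-H3 was 0.07 Å too long, which counts as a hit. The third side of the ring is C7-H7 at 1.53 Å.

Lengths alone do not say how much bonding is left. Which numbers do? The bond orders do, and the saddle point has H3-H7 with a bond order of 0.35. For the two breaking bonds, the bond order of C7-H7 at the transition state, 0.37, and that of N3-H3, 0.34, are about the same. The bond that stays, between nitrogen and carbon, appears as N3-C7 with a bond order of 1.33 at the transition state.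

How far has each bond come, as a share of its whole change? For the breaking pair: C7-H7 has made 60% of its change in bond order, and N3-H3 has made 63% of its change in bond order. For the new bond, H3-H7 has made 35% of its change in bond order. One figure gathers the three: on average the three forming and breaking bonds stand at 53% of their change in bond order. As to where that places the saddle point between the two sides, the blind forecast that the transition state would be late does not hold: this is a central transition state.

The energies remain to be asked for. How do the two sides stand to one another? The calculation gives a reaction energy that comes to 32.7 kcal/mol. How much would the way back cost? It comes with a reverse barrier of 62.2 kcal/mol above the separate products. The forward direction has a barrier of 94.9 kcal/mol above the reactant. Concerning this height, the blind forecast of 88.0 kcal/mol for the barrier was 6.9 kcal/mol too low.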